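Let us start with what we can read off the board. The diene `[CH2:3]=[CH:5]/[CH:9]=[CH:4]\Cl` carries a chlorine on its end carbon C4, and its other end, C3, is a plain methylene. Against it we set two partners, `[CH2:2]=[C:7](CO)C(=O)OC` and `[CH2:2]=[C:7](F)C(=O)OC`. Each has a methylene end, C2, and an ester group on the other alkene carbon, C7. The one change sits on C7 as well: a hydroxymethyl group in one member, a fluorine in the other. The varied group stands directly on an atom that gains a bond. The bonds C3-C2 and C4-C7 form, and the hydroxymethyl product `COC(=O)[C@:7]1(CO)[CH2:2][CH2:3][CH:5]=[CH:9][C@H:4]1Cl` is a six-membered ring with the chlorine on C4, right beside C7.

What should that one group do to the reaction? The forecaster pictured a small fluorine that would keep the alkene a good acceptor and would leave the new C4-C7 bond room to form. The forecaster thought the hydroxymethyl group would donate weakly and would press on the chlorine at C4. The forecaster expected the fluoro member to have the lower barrier, and it guessed a size for the gap.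

Unless something else is named, an energy here is an electronic energy at ωB97M-V/def2-TZVP on geometries from B3LYP-D3(BJ)/def2-SVP in the gas phase, and a barrier is counted from the separated molecules. The blind forecast that the fluoro member would have the lower barrier does not hold: the barrier in electronic energy above the separated molecules at ωB97M-V/def2-TZVP//B3LYP-D3(BJ)/def2-SVP in the gas phase for the fluoro member, 25.5 kcal/mol, is higher than that for the hydroxymethyl member, 24.4 kcal/mol. From one member to the other, the barrier in electronic energy above the separated molecules at ωB97M-V/def2-TZVP//B3LYP-D3(BJ)/def2-SVP in the gas phase of the hydroxymethyl member lies 1.1 kcal/mol below that of the fluoro member. On the size of that difference, the blind forecast of 3.0 kcal/mol for the gap by which the fluoro member would lie below the other, both barriers taken in electronic energy above the separated molecules at ωB97M-V/def2-TZVP//B3LYP-D3(BJ)/def2-SVP in the gas phase, came out 4.1 kcal/mol too large.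

Now we go to each transition state, taking the bond that the change touches directly. The varied group stands on C7. The next bond to ask about is C4-C7. C4-C7 at the transition state of the fluoro member, 2.56 Å, is longer than that bond at the transition state of the hydroxymethyl member, 2.50 Å. Then we cross to the methylene ends, C3-C2: C3-C2 at the transition state of the fluoro member, 2.02 Å, is shorter than that bond at the transition state of the hydroxymethyl member, 2.07 Å.

To say how far each bond has come, we need one convention: bond orders are Wiberg bond orders in the IAO basis, at B3LYP-D3(BJ)/def2-SVP. Inside each member, at the transition state of the fluoro member, C3-C2 is further along than C4-C7, and at the transition state of the hydroxymethyl member, C4-C7 is less advanced than C3-C2. The transition state is early in both members. The two members are about the same in the share of its change in bond order that C3-C2 has made and the share of its change in bond order that C4-C7 has made, all at the transition state.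

At the end of the step, with the ring closed, the reaction energy in electronic energy between the separate, relaxed molecules of the two sides at ωB97M-V/def2-TZVP//B3LYP-D3(BJ)/def2-SVP in the gas phase for the fluoro member, -47.0 kcal/mol, is lower than that for the hydroxymethyl member, -45.8 kcal/mol. One more pair of barriers belongs on the board: the barrier in electronic energy above the separated molecules at B3LYP-D3(BJ)/def2-SVP in the gas phase for the fluoro member, 16.9 kcal/mol, and that for the hydroxymethyl member, 16.7 kcal/mol, are about the same.

Does the C4-C7 distance at the transition state go along with the barrier here?

In this pair the lower barrier in electronic energy above the separated molecules at ωB97M-V/def2-TZVP//B3LYP-D3(BJ)/def2-SVP in the gas phase goes with the shorter C4-C7 distance at the transition state.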